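`C[Si](C)(C)[N:2]=[N+:7]=[N-:9].c1cc([C:3]#[CH:6])ccn1>>C[Si](C)(C)[n:2]1[n:7][n:9][c:3](-c2ccncc2)[cH:6]1`

`FC(F)(F)c1ccc([N:2]=[N+:7]=[N-:9])cc1.c1cc([C:3]#[CH:6])ccn1>>FC(F)(F)c1ccc(-[n:2]2[n:7][n:9][c:3](-c3ccncc3)[cH:6]2)cc1`

Read from left to right, both reactions drawn here are of one class: each is a 1,3-dipolar cycloaddition of an azide to an alkyne.

The trimethylsilyl member and the 4-(trifluoromethyl)phenyl member share one alkyne: a pyridine ring that carries an ethynyl group on the carbon opposite the ring nitrogen. In that alkyne C3 is the carbon bonded to the pyridine ring, and C6 is the terminal carbon, which bears a hydrogen. Each azide is a chain of three nitrogens: N2 carries the substituent, N7 in the middle bears the formal positive charge, and N9 at the end bears the formal negative charge. Two bonds form in both reactions, N2-C6 and N9-C3, and no bond is drawn as breaking. C6-C3, a triple bond in the alkyne, and N2-N7 and N7-N9, drawn as double bonds in the azide, stand in the product as bonds of the new ring. The one group that differs sits on N2, an atom that gains a bond in the reaction. In the trimethylsilyl member N2 is bonded to a silicon atom with three methyl groups. In the 4-(trifluoromethyl)phenyl member N2 is bonded to a benzene ring, and a trifluoromethyl group stands on the ring carbon opposite N2. Each product is a neutral triazole, a ring of five atoms made of N2, N7, N9, C3 and C6, with the pyridine ring on C3, a hydrogen on C6 and the varied group on N2.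

Which barrier is the lower is said only for gaps over 1.0 kcal/mol; both members' barriers are counted from the separated molecules; the kind of energy and the medium stay the same throughout: electronic energy, in the gas phase; each structure is the one optimised at B3LYP-D3(BJ)/def2-SVP, whatever the level of its energy. The barriers at B3LYP-D3(BJ)/def2-SVP are 16.5 kcal/mol for the trimethylsilyl member and 15.1 kcal/mol for the 4-(trifluoromethyl)phenyl member: the 4-(trifluoromethyl)phenyl member has the lower barrier, by 1.4 kcal/mol. The trimethylsilyl member comes to a barrier of 20.3 kcal/mol at B3LYP-D3(BJ)/def2-TZVP, the 4-(trifluoromethyl)phenyl member to one of 18.4 kcal/mol; the gap is 1.9 kcal/mol, and the lower barrier is the 4-(trifluoromethyl)phenyl member's. Between B3LYP-D3(BJ)/def2-SVP and B3LYP-D3(BJ)/def2-TZVP the two barriers move by +3.8 kcal/mol (the trimethylsilyl member) and +3.3 kcal/mol (the 4-(trifluoromethyl)phenyl member); taken as the 4-(trifluoromethyl)phenyl member's barrier less the trimethylsilyl member's, the gap is -1.4 kcal/mol at B3LYP-D3(BJ)/def2-SVP and -1.9 kcal/mol at B3LYP-D3(BJ)/def2-TZVP, a move of 0.5 kcal/mol. Taking the counted pairs of the class together, 420 pairs of 327 reactions, a gap moves by 0.3 kcal/mol in the median where a barrier moves by 3.9 kcal/mol (sizes alone), and by 0.7 kcal/mol or less in eight pairs of ten; among the 226 pairs with a called gap at B3LYP-D3(BJ)/def2-SVP the order is the same at B3LYP-D3(BJ)/def2-TZVP for 183, the other way round for 1 and too close to call for 42; this pair is among those counted. For a further pair of this class, the estimate of the gap at B3LYP-D3(BJ)/def2-TZVP is the gap at B3LYP-D3(BJ)/def2-SVP, to within 0.7 kcal/mol in eight cases of ten; the barriers themselves move at least twice as far: 3.9 kcal/mol in the median against 0.3 kcal/mol; these numbers are on the change of level alone, not on how true either level is. This pair's own move of the gap, 0.5 kcal/mol, lies within the 0.7 kcal/mol that covers eight cases of ten; the 4-(trifluoromethyl)phenyl member has the lower barrier at B3LYP-D3(BJ)/def2-SVP and at B3LYP-D3(BJ)/def2-TZVP alike: the order holds.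

How often such an estimate holds was counted on some computed cases of the class; for further cases it may hold less often.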